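`COC(OC)[C:4](=[O:2])[CH2:5][C:7](=[O:9])[O-:3]`

A forecaster who sees only the structures would go first to the ketone at C4. The step as drawn runs `COC(OC)[C:4](=[O:2])[CH2:5][C:7](=[O:9])[O-:3]>>COC(OC)[C:4]([O-:2])=[CH2:5].[C:7](=[O:9])=[O:3]`. As drawn, from left to right, this step is a loss of carbon dioxide from a beta-keto carboxylate. In the drawing, C7 carries O9 and O3, and C7 is joined to C5. C5 is a methylene carbon between C7 and the ketone carbon C4, and C4 carries O2 and a dimethoxymethyl group. The one bond drawn as breaking is C7-C5. The other side of the drawing shows carbon dioxide, in which O3-C7 rises to a double bond, and an anion in which C5-C4 rises to a double bond and C4-O2 drops to a single bond. The negative charge stands on O3 on the left and on O2 on the right. No hydrogen changes place in the drawing.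

The forecaster reasoned that the pair of electrons in C7-C5 would remain on C5 and spread onto C4 and O2. It expected the ketone to accept that growing negative charge. In the forecaster's view the barrier should therefore be far lower than for a plain carboxylate losing carbon dioxide. The forecaster thought the dimethoxymethyl group would pull on the ketone and make it a slightly better sink for the charge. It argued that this group should bring the barrier somewhat below that of the parent acetoacetate anion. It expected the carboxylate to hand its charge to the forming enolate at small cost. Some price should also be paid when a concentrated anion gives way to a more diffuse one. From these points the forecaster inferred a figure for the barrier.

For the geometry the forecaster pictured a C7-C5 bond stretched past its normal length. It expected the carboxyl part to be close to linear and the forming enolate close to planar. It inferred a figure for C7-C5 from that picture. The forecaster reasoned that the fragments would still be short of separation and that the charge would have moved onto the enolate only in part. It concluded that the transition state would be central.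

Now to what the calculation holds. The level is ωB97M-V/def2-TZVP//B3LYP-D3(BJ)/ma-def2-SVP (with p functions on hydrogen) in a conductor-like polarizable continuum model of water, the energies are given in electronic energy and a barrier is counted from the reactant at its lowest located minimum, unless something else is named; the geometries were optimised in that medium too. For the two ends of the step the calculation gives a reaction energy that comes to 20.5 kcal/mol between the separate, relaxed molecules of the two sides, in electronic energy at ωB97M-V/def2-TZVP//B3LYP-D3(BJ)/ma-def2-SVP (with p functions on hydrogen) in a conductor-like polarizable continuum model of water. On the way across, the step has to pass a 21.3 kcal/mol barrier above the reactant at its lowest located minimum, in electronic energy at ωB97M-V/def2-TZVP//B3LYP-D3(BJ)/ma-def2-SVP (with p functions on hydrogen) in a conductor-like polarizable continuum model of water. The blind forecast of 24.0 kcal/mol for the barrier in electronic energy above the reactant at its lowest located minimum at ωB97M-V/def2-TZVP//B3LYP-D3(BJ)/ma-def2-SVP (with p functions on hydrogen) in a conductor-like polarizable continuum model of water came out 2.7 kcal/mol too high.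

That saddle point has a single imaginary frequency of 270i cm-1. Along the path the bonds change in one stage. For the bond that breaks, the optimised structures have C7-C5 at 1.57 Å at the reactant end of the path and C7-C5 at 2.50 Å at the transition state. The forecast of 2.10 Å for C7-C5 came out 0.40 Å too short.

How far have the bonds come at that point? By bond order is meant the Wiberg bond order in the IAO basis, by charge the IAO charge, at B3LYP-D3(BJ)/ma-def2-SVP (with p functions on hydrogen). For charge, the structures have C5 with a charge of -0.37 e at the reactant end of the path and C5 with a charge of -0.53 e at the transition state. On the other side of the breaking bond stand C7 with a charge of 0.52 e at the reactant end of the path and C7 with a charge of 0.66 e at the transition state. Around C7 the saddle point has a bond order of 1.83 for O3-C7 and a bond order of 1.84 for C7-O9. Around C4 it has a bond order of 1.49 for C5-C4 and a bond order of 1.42 for C4-O2. The breaking bond itself comes to a bond order of 0.15 for C7-C5. C7-C5 has covered 83% of the way to its product bond order. The blind forecast that the transition state would be central does not hold: the transition state is late.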